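Student: In `Fc1ccccc1[C:8]#[N+:1][N-:6][CH:3]=[CH2:7]>>Fc1ccccc1[C:8]1=[N:1][N:6]=[CH:3][CH2:7]1`, which bonds between the labelled atoms have to be made and broken, and what margin do I keep on a further step of this kind?

Tutor: One bond has to be made, C8-C7, and no bond is lost outright. As drawn, from left to right, this step is a 1,5-electrocyclisation of an N-vinyl nitrile imine. Let us read the two sides slowly. On the left stands an open chain. A phenyl ring with fluorine on the carbon next to its point of attachment is joined to C8, and C8 is triple-bonded to N1. N1 bears a formal positive charge and N6 a formal negative charge. N6 carries the vinyl group, in which C3 is double-bonded to the terminal methylene carbon C7. On the right stands a molecule with no formal charges, built on a five-membered ring of C8, N1, N6, C3 and C7. The new bond C8-C7 closes that ring. C3-C7 drops to a single bond, and N6-C3 rises to a double bond. C8-N1, triple on the left, is a double bond on the right. Of the reacting carbons, C7 bears two hydrogens, C3 bears one hydrogen, and C8 bears the fluorophenyl ring.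

The comparison is of electronic energies in the gas phase; a reaction energy is the difference between the reactant and the product, each at its lowest located minimum; both levels are run on one set of geometries, from B3LYP-D3(BJ)/def2-SVP. This step's reaction energy reads -36.8 kcal/mol at B3LYP/def2-SVP and -38.7 kcal/mol at B3LYP-D3(BJ)/def2-SVP; the shift is -1.9 kcal/mol. Among the 133 steps counted for this class, the median shift is -1.5 kcal/mol, with eight of ten between -2.1 kcal/mol and -0.7 kcal/mol; this step is among those counted and lies inside that span. On a further step of the class, the estimate of the reaction energy at B3LYP-D3(BJ)/def2-SVP is the value at B3LYP/def2-SVP less 1.5 kcal/mol, with a margin of 0.8 kcal/mol (how far that span reaches from its median); such a margin covers the move from one level to the other and says nothing of the error left at the second. Applied to this step, the rule turns -36.8 kcal/mol into -38.3 kcal/mol (less 1.5 kcal/mol); at B3LYP-D3(BJ)/def2-SVP the calculation gives -38.7 kcal/mol; the difference, 0.4 kcal/mol, is inside the margin. B3LYP-D3(BJ)/def2-SVP puts this step's reaction energy too high: on the same geometries ωB97M-V/def2-TZVP gives -50.9 kcal/mol.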